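In `FC(F)[C:2]#[N+:5][S-:7].CC[C:3](C1CC1)=[O:4]>>CC[C@@:3]1(C2CC2)[C:2](C(F)F)=[N:5][S:7][O:4]1` two bonds have to be made, C2-C3 and S7-O4. The nitrile carbon C2, which bears the difluoromethyl group, joins the carbonyl carbon C3, which bears an ethyl group and a cyclopropyl group. The terminal sulfur S7 joins the carbonyl oxygen O4. No bond breaks outright. C3-O4 drops to a single bond, and C2-N5, triple on the left, stands double on the right. The product carries a five-membered ring. Read round that ring, the atoms run C3, C2, N5, S7, O4.

The step drawn here, read from left to right, is a 1,3-dipolar cycloaddition of a nitrile sulfide to a carbonyl group. This way round is computed here as a rival to the other one; whether partners of these two kinds take it in an experiment is not said here.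

How high is the climb to the saddle point of this step, and is there one number for it? The same saddle point can be quoted in several kinds of energy, at several levels and in several media. What does each choice make of the barrier, and where does the step end?

One convention comes first: barriers are counted from the separated molecules; unless something else is named they are given in electronic energy, in the gas phase, at ωB97M-V/def2-TZVP//B3LYP-D3(BJ)/def2-SVP. On that count the calculation gives a barrier in electronic energy above the separated molecules at ωB97M-V/def2-TZVP//B3LYP-D3(BJ)/def2-SVP in the gas phase that comes to 18.5 kcal/mol.

What happens when the vibrations of the molecules enter the count? With them, the same saddle point carries a barrier in electronic energy with zero-point energy above the separated molecules at ωB97M-V/def2-TZVP//B3LYP-D3(BJ)/def2-SVP in the gas phase that comes to 19.5 kcal/mol.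

The enthalpy of activation is the difference in enthalpy between the saddle point and the separated molecules, the heat taken up on reaching the saddle point at constant pressure. Counted that way, the step has a barrier in enthalpy above the separated molecules at ωB97M-V/def2-TZVP//B3LYP-D3(BJ)/def2-SVP in the gas phase that comes to 18.9 kcal/mol. On the level of the geometries, going from electronic energy to enthalpy at B3LYP-D3(BJ)/def2-SVP in the gas phase moves the barrier, counted from the separated molecules, by 0.4 kcal/mol, which counts as about the same.

What does free energy make of the same saddle point? The step now has a barrier in free energy (harmonic, 1 atm) above the separated molecules at ωB97M-V/def2-TZVP//B3LYP-D3(BJ)/def2-SVP in the gas phase that comes to 33.7 kcal/mol. The shift can be given on the level of the geometries as well: going from electronic energy to free energy (harmonic, 1 atm) at B3LYP-D3(BJ)/def2-SVP in the gas phase raises the barrier, counted from the separated molecules, by 15.2 kcal/mol.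

Changing the treatment of the low modes gives a barrier in free energy (low modes after Grimme, 1 atm) above the separated molecules at ωB97M-V/def2-TZVP//B3LYP-D3(BJ)/def2-SVP in the gas phase that comes to 33.9 kcal/mol. Keeping the harmonic modes and changing the standard state leads to a barrier in free energy (harmonic, 1 M) above the separated molecules at ωB97M-V/def2-TZVP//B3LYP-D3(BJ)/def2-SVP in the gas phase that comes to 31.8 kcal/mol. The two changes in one count come to a barrier in free energy (low modes after Grimme, 1 M) above the separated molecules at ωB97M-V/def2-TZVP//B3LYP-D3(BJ)/def2-SVP in the gas phase that comes to 32.0 kcal/mol.

Now the structures stay and the method changes. Keeping the structures of the saddle point and of the minima on both sides as B3LYP-D3(BJ)/def2-SVP gave them, the barrier in electronic energy above the separated molecules in the gas phase is 13.9 kcal/mol at B3LYP-D3(BJ)/def2-SVP, 18.3 kcal/mol at M06-2X/6-31G(d), 21.2 kcal/mol at M06-2X/def2-TZVP, 19.9 kcal/mol at ωB97X-D/6-311+G(d,p) and 18.5 kcal/mol at ωB97M-V/def2-TZVP.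

Three of the other levels can also be read as a shift from the level of the geometries. Set against B3LYP-D3(BJ)/def2-SVP, M06-2X/6-31G(d)//B3LYP-D3(BJ)/def2-SVP raises the barrier, counted from the separated molecules, by 4.4 kcal/mol, both in electronic energy in the gas phase. Next, set against B3LYP-D3(BJ)/def2-SVP, M06-2X/def2-TZVP//B3LYP-D3(BJ)/def2-SVP raises the barrier, counted from the separated molecules, by 7.3 kcal/mol, both in electronic energy in the gas phase. Then, set against B3LYP-D3(BJ)/def2-SVP, ωB97X-D/6-311+G(d,p)//B3LYP-D3(BJ)/def2-SVP raises the barrier, counted from the separated molecules, by 6.0 kcal/mol, both in electronic energy in the gas phase.

Last comes the medium, with two solvents and two continuum models of each. For the first solvent, going from the gas phase to a conductor-like polarizable continuum model of acetonitrile at B3LYP-D3(BJ)/def2-SVP, in electronic energy, raises the barrier, counted from the separated molecules, by 3.5 kcal/mol. With its other model, going from the gas phase to the SMD (solvation model based on density) continuum model of acetonitrile at B3LYP-D3(BJ)/def2-SVP, in electronic energy, raises the barrier, counted from the separated molecules, by 4.7 kcal/mol. For the second solvent, going from the gas phase to a conductor-like polarizable continuum model of toluene at B3LYP-D3(BJ)/def2-SVP, in electronic energy, raises the barrier, counted from the separated molecules, by 1.9 kcal/mol. With its other model, going from the gas phase to the SMD (solvation model based on density) continuum model of toluene at B3LYP-D3(BJ)/def2-SVP, in electronic energy, raises the barrier, counted from the separated molecules, by 3.6 kcal/mol.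

Where does the step lead? The step has a -26.8 kcal/mol reaction energy in electronic energy between the minima at the two ends of the path at ωB97M-V/def2-TZVP//B3LYP-D3(BJ)/def2-SVP in the gas phase. It also has a -12.5 kcal/mol reaction energy in electronic energy between the minima at the two ends of the path at B3LYP-D3(BJ)/def2-SVP in the gas phase.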